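How high is the barrier of this step, and how far does the number shift from one level of theory to another?

Let us start with the structures and leave the energies for a moment. Here is the reaction as drawn: `COC(=O)[N:4]=[N+:7]=[N-:1].COC[C:2]#[C:8]C>>COC[c:2]1[n:4](C(=O)OC)[n:7][n:1][c:8]1C`. On the left, N4 of the azide carries the ester group, N7 stands in the middle of the chain of three nitrogen atoms, and N1 is the end that carries no group. In the alkyne, C2 carries the methoxymethyl group and C8 carries a methyl group. On the right, the two molecules have become a single five-membered ring of three nitrogen atoms and two carbon atoms, and the ester group still sits on N4. Reading across the arrow, N4 is now bonded to C2 and N1 to C8, so two new bonds form, N4-C2 and N1-C8.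

The step drawn here, read from left to right, is a 1,3-dipolar cycloaddition of an azide to an alkyne.

At the saddle point between the two sides, the reacting atoms N4, N7, N1, C8 and C2 form a ring of five atoms. That saddle point and the minima on both sides were optimised at B3LYP-D3(BJ)/def2-SVP, and each other level we meet here is a single point on those structures.

Three questions are open now. How high does the saddle point stand? How much energy separates the two sides of the arrow? And what happens to these numbers at another level?

Here the level is B3LYP-D3(BJ)/def2-SVP in the gas phase, energies are told in electronic energy and a barrier is measured from the separated molecules, save where something else is named.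

For the height of the saddle point, the calculation arrives at a barrier of 13.6 kcal/mol in electronic energy above the separated molecules at B3LYP-D3(BJ)/def2-SVP in the gas phase. Between the two sides of the arrow lies a -67.4 kcal/mol reaction energy in electronic energy between the separate, relaxed molecules of the two sides at B3LYP-D3(BJ)/def2-SVP in the gas phase.

Now we keep those structures and change the level. The saddle point now comes out with a barrier of 14.1 kcal/mol in electronic energy above the separated molecules at PBE0-D3(BJ)/def2-SVP//B3LYP-D3(BJ)/def2-SVP in the gas phase. For the two sides of the arrow, this single point yields a -75.7 kcal/mol reaction energy in electronic energy between the separate, relaxed molecules of the two sides at PBE0-D3(BJ)/def2-SVP//B3LYP-D3(BJ)/def2-SVP in the gas phase. Set beside the level of the structures, the step looks like this: from B3LYP-D3(BJ)/def2-SVP to PBE0-D3(BJ)/def2-SVP//B3LYP-D3(BJ)/def2-SVP the barrier, counted from the separated molecules, moves by 0.5 kcal/mol: the two values count as about the same; both barriers are in electronic energy in the gas phase.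

The last single point gives the step a barrier of 18.3 kcal/mol in electronic energy above the separated molecules at B3LYP/6-31G(d)//B3LYP-D3(BJ)/def2-SVP in the gas phase. The two sides of the arrow are separated by a -60.8 kcal/mol reaction energy in electronic energy between the separate, relaxed molecules of the two sides at B3LYP/6-31G(d)//B3LYP-D3(BJ)/def2-SVP in the gas phase. Again we set it beside the level of the structures: from B3LYP-D3(BJ)/def2-SVP to B3LYP/6-31G(d)//B3LYP-D3(BJ)/def2-SVP the barrier, counted from the separated molecules, rises by 4.7 kcal/mol; both barriers are in electronic energy in the gas phase.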